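`O=[C:2]1[O:7][CH2:5][C@H:4]1c1ccccn1>>O=[C:2]=[O:7].c1ccc([CH:4]=[CH2:5])nc1`

`O=[C:2]1[O:7][CH2:5][C@@H:4]1Cl>>O=[C:2]=[O:7].Cl[CH:4]=[CH2:5]`

The two reactions drawn here belong to one class: read from left to right, each is a loss of carbon dioxide from a beta-lactone ([2+2] cycloreversion to an alkene).

Both reactions start from the same four-membered ring, made of C2, O7, C5 and C4. C2 is the carbonyl carbon, O7 is the ring oxygen, C5 is a methylene carbon, and C4 is a ring carbon with one hydrogen and one substituent. C4 is joined to C2 on one side and to C5 on the other. The bond changes are the same in both. C4-C2 breaks and C5-O7 breaks, which opens the ring across two opposite sides. C4-C5 rises to a double bond, and O7-C2 rises to a double bond. The one group that differs is the substituent on C4. In the 2-pyridyl member it is a pyridine ring, attached through the ring carbon next to its nitrogen. In the chloro member it is a chlorine atom. In each case the group stands directly on a reacting atom, one end of the breaking bond C4-C2. C2 and O7 go off with the carbonyl oxygen as carbon dioxide, a product common to both. The other product is the alkene built from C4 and C5: the pyridine-bearing alkene in the 2-pyridyl member and vinyl chloride in the chloro member.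

The barriers are told in electronic energy, in the gas phase; for either member a barrier is the height above the reactant at its lowest located minimum; the energies at both levels rest on the geometries optimised at B3LYP-D3(BJ)/def2-SVP; which barrier is the lower is said only for gaps over 1.0 kcal/mol. The 2-pyridyl member's barrier stands at 36.6 kcal/mol and the chloro member's at 41.3 kcal/mol at B3LYP-D3(BJ)/def2-SVP, a gap of 4.7 kcal/mol with the 2-pyridyl member as the lower. The barriers at ωB97M-V/def2-TZVP are 41.2 kcal/mol for the 2-pyridyl member and 44.9 kcal/mol for the chloro member, a gap of 3.7 kcal/mol with the 2-pyridyl member as the lower. Set against B3LYP-D3(BJ)/def2-SVP, ωB97M-V/def2-TZVP moves the 2-pyridyl member's barrier by +4.6 kcal/mol and the chloro member's by +3.6 kcal/mol; with its sign, as the chloro member's barrier less the 2-pyridyl member's, the gap reads +4.7 kcal/mol and then +3.7 kcal/mol: a move of 1.0 kcal/mol. Over 196 counted pairs, made of 106 reactions of this class, by size, the median move is 6.1 kcal/mol for a barrier and 0.8 kcal/mol for a gap, and eight gaps of ten move by 2.0 kcal/mol or less; counted over the 151 pairs whose gap is called at B3LYP-D3(BJ)/def2-SVP: the same order at ωB97M-V/def2-TZVP in 119, the other order in 4, too close to call in 28; this pair is among those counted. With a further pair of the class in view, carry the gap over from B3LYP-D3(BJ)/def2-SVP to ωB97M-V/def2-TZVP unchanged and allow 2.0 kcal/mol, which covers eight cases of ten; a single barrier is another matter: its median move, 6.1 kcal/mol, is at least twice the gap's, 0.8 kcal/mol; how true either level is lies outside these numbers. For this pair the gap's move is 1.0 kcal/mol: within the 2.0 kcal/mol of eight in ten; and the order stands: the lower barrier is the 2-pyridyl member's at B3LYP-D3(BJ)/def2-SVP and at ωB97M-V/def2-TZVP.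

How often such an estimate holds was counted on some computed cases of the class; for further cases it may hold less often.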